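One bond has to be made and one broken in `COC(OC)/[CH:7]=[CH:6]\[CH2:8][O:5][C:3]#[N:2]>>COC(OC)[C@@H:7]([CH:6]=[CH2:8])[N:2]=[C:3]=[O:5]`: N2-C7 forms, joining the nitrogen of the cyano group to an alkene carbon, and O5-C8 breaks, parting the oxygen from the methylene carbon. The reactant is an open-chain allyl cyanate. Its methylene carbon C8 carries two hydrogens and O5; O5 is singly bonded to C3, and C3 ends in a triple bond to N2. C8 is also joined to C6, which bears one hydrogen and is double-bonded to C7, with the (Z) arrangement about that double bond. C7 bears one hydrogen and the dimethoxymethyl group, a carbon with two methoxy groups and one hydrogen. At the transition state, the reacting atoms N2, C3, O5, C8, C6 and C7 form a ring of six atoms. Around this ring, C3-O5 rises to a double bond, N2-C3 goes from a triple to a double bond, C6-C7 drops to a single bond, and C8-C6 rises to a double bond. The product is an isocyanate in which C7 is a stereocentre bearing N2, and C8 is the methylene end of a vinyl group.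

A card (the numbers of one class's reactions, counted together) of this reaction's class rests on 47 reactions that we have computed ourselves; each is, as drawn, a [3,3]-sigmatropic rearrangement of an allylic cyanate or thiocyanate to an isocyanate or isothiocyanate; they all start from an allyl cyanate. From member to member of the card the (Z) group on the end carbon of the allyl part of the cyanate changes; as drawn they differ in nothing else. At ωB97M-V/def2-TZVP//B3LYP-D3(BJ)/def2-SVP in the gas phase, all energies are electronic; a barrier counts from the minimum at the reactant end of the path. 18.9 kcal/mol is the card's median barrier, and 13.8 kcal/mol to 21.0 kcal/mol holds eight of ten of its barriers. The card's test on itself: each member is left out in turn and given the median of the others; the mean absolute error is 1.7 kcal/mol, and 70% of the estimates lie within two kcal/mol. This reaction's own estimate, made without it, is 18.9 kcal/mol. This reaction's calculated barrier is 21.0 kcal/mol. Of the card's barriers eight in ten fill a range, and this one lies at its upper edge, within 0.1 kcal/mol of that end. Estimate and calculation lie 2.1 kcal/mol apart, the estimate too low; on the mean the card errs by 1.7 kcal/mol, so this miss is about as large. At the saddle point, N2-C7 spans 2.42 Å to 2.66 Å over the card's middle eight tenths, is estimated at 2.52 Å and calculated at 2.44 Å; O5-C8 spans 2.02 Å to 2.08 Å over the card's middle eight tenths, is estimated at 2.04 Å and calculated at 2.05 Å.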